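What can be read off the drawing before any number is asked for? The reactant `CCO[C@@H:5]([CH3:6])[CH:7]=[O:3]` has C5 at its centre. C5 carries an ethoxy group, the methyl carbon C6 and the formyl carbon C7. C7 holds the hydrogen H7 and the doubly bonded oxygen O3; C6 holds H6. The labelled form is `CCO[C@H:5]([CH:7]=[O:3])[CH3:6]`. The products are carbon monoxide `[C-]#[O+]`, the vinyl ether `C=COCC` and the hydrogen molecule `[H][H]`.

Which bonds must then change? C7-H7 breaks, C6-H6 breaks and C5-C7 breaks, while H6-H7 forms. C5-C6 rises to a double bond, and C7-O3 rises to a triple bond. The atoms H6, C6, C5, C7 and H7 close a ring of five atoms at the transition state.

What would one guess from this alone? The forecaster reasoned that three bonds must be given up in an unstrained closed-shell molecule ahead of any compensation, so it expected a very demanding climb. The forecaster thought that H6 would be the harder hydrogen to remove. It reasoned that the bond from C6 to H6 should stretch noticeably while the approaching H7 still met a hydrogen attached to carbon, so that this bond would change ahead of the new bond between the hydrogens. The forecaster argued that three separate fragments should lie above the reactant in energy, so the transition state should be late. The forecaster pictured loss of carbon monoxide and hydrogen transfer as coming first and the methyl hydrogen as going afterwards, which it expected to give a path in two stages.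

What has to be fixed before any of this can be tested? The conventions come first: what follows is electronic energy at B3LYP-D3(BJ)/def2-SVP in the gas phase wherever nothing else is named, with each barrier counted from the minimum at the reactant end of the path, and bond orders are Wiberg bond orders in the IAO basis.

Where do the four changing bonds stand on the reactant side of the stretch? The distance between the two hydrogens and the length of the bond from C5 to the formyl carbon are the things to look at. In the calculation, 23% into the stretch of the path in which the bonds change, the electronic energy at B3LYP-D3(BJ)/def2-SVP in the gas phase stands at 39.0 kcal/mol above the minimum at the reactant end of the path; H6-H7 is 1.74 Å long (bond order 0.02), C7-H7 is 1.15 Å long (0.87), C6-H6 is 1.11 Å long (0.92), C5-C7 is 2.07 Å long (0.67).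

Where along this stretch is the top? The calculation finds that the transition state lies at 57% of the stretch of the path in which the bonds change. On its position: the blind forecast that the transition state would be late does not hold: judged by how far the bond changes have come, the transition state is central.

How high is that top? The calculation gives a barrier of 72.2 kcal/mol in electronic energy above the minimum at the reactant end of the path at B3LYP-D3(BJ)/def2-SVP in the gas phase. A second functional on the same geometries gives a barrier of 77.8 kcal/mol in electronic energy above the minimum at the reactant end of the path at ωB97M-V/def2-TZVP//B3LYP-D3(BJ)/def2-SVP in the gas phase. On the height: the blind forecast of 78.0 kcal/mol for the barrier in electronic energy above the minimum at the reactant end of the path at B3LYP-D3(BJ)/def2-SVP in the gas phase came out 5.8 kcal/mol too high.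

What is left of the old bonds beyond the top? The two bonds from carbon to hydrogen and the new bond between the hydrogens are to be set beside their values at the previous point. In the calculation, 74% into the stretch of the path in which the bonds change, the electronic energy at B3LYP-D3(BJ)/def2-SVP in the gas phase stands at 65.4 kcal/mol above the minimum at the reactant end of the path; H6-H7 is 0.80 Å long (bond order 0.79), C7-H7 is 1.87 Å long (0.11), C6-H6 is 1.77 Å long (0.13), C5-C7 is 2.32 Å long (0.15).

Do the bonds go one after the other? For the two bonds to hydrogen the calculation finds that along the path C7-H7 and C6-H6 change together. On the sequence: the blind forecast that C6-H6 would change before H6-H7 along the path has the bond orders leaning in its favour: they put C6-H6 slightly ahead, though not by enough on every measure for a firm call. On the form of the path: the forecast that the path would run in two stages does not hold: the path runs in one stage.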